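`N#C[C@@H]1[NH:5][CH2:1]1`

Making N5-H1 and breaking C1-H1: those two changes are what `N#C[C@@H]1[NH:5][CH2:1]1>>N#C[C@@H]1[NH2+:5][CH-:1]1` asks for. A hydrogen-nitrogen bond forms and a carbon-hydrogen bond breaks: this pattern the step shares with the other members of its class, steps that start from one molecule, all from two public data sets, all recomputed alike. In the steps of one class the same bonds change and the same ones share an atom; the members have at most 9 non-hydrogen atoms.

What is the reactant? It is a neutral three-membered ring built from two carbon atoms and one nitrogen atom, N5. One ring carbon is a stereocentre and bears a cyano group and one hydrogen. The other ring carbon is C1, a methylene unit with two hydrogens, and H1 is one of them. N5 is bonded to both ring carbons and bears one hydrogen of its own.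

Where does H1 go? C1 and N5 are neighbours in the ring, so H1 shifts from one ring atom to the next.

What do the two reacting atoms bear in the product? N5 now carries two hydrogens, the former H1 among them, and a formal positive charge. C1 carries one hydrogen and a formal negative charge. The product is a single neutral molecule with two opposite formal charges on bonded atoms.

What barrier does this shift carry?

Geometries from B3LYP-D3(BJ)/def2-SVP; on them electronic energies in the gas phase, barriers from the minimum at the reactant end of the path.

70.8 kcal/mol at B3LYP/def2-SVP, 70.4 kcal/mol at B3LYP-D3(BJ)/def2-SVP: this step's barrier moves by -0.4 kcal/mol between the two. The class's own record, 223 steps computed alike: a median move of -0.2 kcal/mol, eight of ten from -0.6 kcal/mol to +0.2 kcal/mol: this step lies inside that span. A small median move, -0.2 kcal/mol: the allowance is what to mind; take the barrier at B3LYP/def2-SVP of a next step computed alike and add the median of its class; the barrier at B3LYP-D3(BJ)/def2-SVP should lie within 0.4 kcal/mol of that: it held in eight of ten or more of these steps. This step's own barriers, 70.8 kcal/mol at B3LYP/def2-SVP and 70.4 kcal/mol at B3LYP-D3(BJ)/def2-SVP, differ by 0.4 kcal/mol; once the median is added the distance is 0.2 kcal/mol (the sum: 70.6 kcal/mol): within the allowance. The 223 steps counted include this step.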